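Start from the drawn reaction, here for the 3-furyl member: `C=C[C:7](C(=O)OC)=[N+:3]=[N-:1].c1cc([C:5]#[CH:8])co1>>C=C[C@:7]1(C(=O)OC)[N:3]=[N:1][C:5](c2ccoc2)=[CH:8]1`. C7, the diazo carbon, bears a vinyl group and the ester group. N1 is the terminal nitrogen, joined through N3 to C7. On the alkyne, C8 carries hydrogen and C5 carries the group that varies. The diazo ester, `C=C[C:7](=[N+:3]=[N-:1])C(=O)OC`, stands in both members. In the 3-furyl member, `[CH:8]#[C:5]c1ccoc1`, the ring is bonded straight to C5. In the cyanomethyl member, `[CH:8]#[C:5]CC#N`, a methylene stands on C5 and carries the cyano group. Two bonds form, C7-C8 and N1-C5, so the varied group sits on an atom that gains a bond. In the same step C7-N3 drops to a single bond and C8-C5 drops to a double bond.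

The forecaster reasoned that the 3-furyl ring would conjugate with the triple bond. It expected that ring to delocalize any charge or spin building up on C5 and to make the alkyne easier to bend there. The forecaster reasoned that the cyano group would sit too far off to conjugate and would only drain a little density from the triple bond. The forecaster expected the 3-furyl member to have the lower barrier, and it guessed a definite gap between the two.

The setting, unless another is named: electronic energy, ωB97M-V/def2-TZVP//B3LYP-D3(BJ)/def2-SVP, the gas phase, with a barrier measured from the separated molecules. The blind forecast that the 3-furyl member would have the lower barrier does not hold: the barrier in electronic energy above the separated molecules at ωB97M-V/def2-TZVP//B3LYP-D3(BJ)/def2-SVP in the gas phase for the 3-furyl member, 20.0 kcal/mol, is higher than that for the cyanomethyl member, 18.3 kcal/mol. On the size of the gap, the blind forecast of 2.5 kcal/mol for the gap by which the 3-furyl member would lie below the other, both barriers taken in electronic energy above the separated molecules at ωB97M-V/def2-TZVP//B3LYP-D3(BJ)/def2-SVP in the gas phase, came out 4.2 kcal/mol too large. In the calculation, the barrier in electronic energy above the separated molecules at ωB97M-V/def2-TZVP//B3LYP-D3(BJ)/def2-SVP in the gas phase of the 3-furyl member lies 1.7 kcal/mol above that of the cyanomethyl member.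

Now the transition states. The 3-furyl saddle point shows lengths of 2.21 Å for C7-C8 and 2.22 Å for N1-C5 at the transition state of the 3-furyl member. The cyanomethyl saddle point shows lengths of 2.23 Å for C7-C8 and 2.19 Å for N1-C5 at the transition state of the cyanomethyl member. Bond orders are Wiberg bond orders in the IAO basis, at B3LYP-D3(BJ)/def2-SVP. With that scale in hand, the two members are about the same in the C7-C8 distance, the share of its change in bond order that C7-C8 has made and the share of its change in bond order that N1-C5 has made, all at the transition state. The transition state is early in both members.

Closing C7-C8 and N1-C5 gives a five-membered ring, `C=C[C@@:7]1(C(=O)OC)[CH:8]=[C:5](c2ccoc2)[N:1]=[N:3]1` in the 3-furyl member, and C7 keeps its vinyl and ester groups. For the energy of the whole step, the reaction energy in electronic energy between the separate, relaxed molecules of the two sides at ωB97M-V/def2-TZVP//B3LYP-D3(BJ)/def2-SVP in the gas phase for the cyanomethyl member, -46.0 kcal/mol, is lower than that for the 3-furyl member, -44.0 kcal/mol. Last, the barriers from the geometry calculation itself: the barrier in electronic energy above the separated molecules at B3LYP-D3(BJ)/def2-SVP in the gas phase for the cyanomethyl member, 14.4 kcal/mol, is lower than that for the 3-furyl member, 16.1 kcal/mol.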